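Which bonds change in the step below, between which atoms, and how high is its barrier?

In `C[Si](C)(C)[C:2](=[CH2:5])[N-:6][N+:3]#[C:4]C>>C[Si](C)(C)[C:2]1=[N:6][N:3]=[C:4](C)[CH2:5]1`, a trimethylsilyl group sits on C2, a methyl group sits on C4, and C5 is a methylene end that bears two hydrogens.

As drawn, from left to right, this step is a 1,5-electrocyclisation of an N-vinyl nitrile imine.

The reactant is an open chain, and its reacting atoms run C5, C2, N6, N3, C4. C5 is joined to C2 by a double bond, C2 to N6 by a single bond, N6 to N3 by a single bond, and N3 to C4 by a triple bond. N6 carries a formal negative charge and N3 a formal positive charge. Neither nitrogen bears a substituent: each has only its two neighbours in the chain. C2 has three neighbours, namely C5, N6 and the silicon atom of the trimethylsilyl group. C4 has two, namely N3 and the carbon of its methyl group. The two ends of the reacting chain are C4 and C5, and these are the atoms that become bonded.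

C4-C5 forms, and it is the one new bond of the step. No bond breaks. The other changes lie along the chain. C2-C5 drops to a single bond. N6-C2 rises to a double bond. C4-N3 is drawn as a triple bond on the left and as a double bond on the right. N6-N3 is drawn as a single bond on both sides. The bond from C2 to silicon is drawn unchanged, as is the bond from C4 to its methyl group.

The product is a five-membered ring closed by the new bond, with both formal charges gone from the drawing: C2 bears the trimethylsilyl group, C4 bears the methyl group, and C5 is now a ring methylene between them.

In this class one molecule passes through the saddle point; level, geometries and harmonic frequencies: B3LYP-D3(BJ)/def2-SVP; an ideal gas, 298.15 K, 1 atm; barriers count from the reactant at its lowest located minimum.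

Added here are the changes in zero-point energy and thermal enthalpy and the entropy term, which is minus the temperature times the change in entropy.

In electronic energy 16.7 kcal/mol, in free energy 16.8 kcal/mol: this reaction's correction comes to +0.1 kcal/mol.

One molecule keeps its translation and nearly all its rotation: the entropy term alone comes to +1.5 kcal/mol.

Over 99 counted reactions of the class: a median of +0.7 kcal/mol, -0.1 kcal/mol to +1.2 kcal/mol for four in five; here it lies inside that range.

Among these reactions a correction of +0.7 kcal/mol brought the electronic barrier to the one in free energy, within a margin of 0.8 kcal/mol, in at least four cases in five.

16.7 kcal/mol plus 0.7 kcal/mol makes 17.4 kcal/mol; computed: 16.8 kcal/mol; the gap, 0.6 kcal/mol, lies inside the margin.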